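`C[Si:6](C)(C)[N:8]1CC[C:7]1=[O:3]>>C[Si:6](C)(C)[O:3][C:7]1=[N:8]CC1`

`C[Si:6](C)(C)[N:8]1C[C@H](C(F)F)[C:7]1=[O:3]>>C[Si:6](C)(C)[O:3][C:7]1=[N:8]C[C@@H]1C(F)F`

Read from left to right, both reactions drawn here are of one class: each is a 1,3-shift of a silyl group from nitrogen to oxygen.

The single change between the two structures lies on the ring carbon bonded to C7: in the hydrogen member this carbon bears two hydrogens, and in the difluoromethyl member it bears one hydrogen and a difluoromethyl group. Each reactant is a four-membered lactam whose ring consists of N8, the carbonyl carbon C7, that substituted position and a methylene carbon bonded to N8. A trimethylsilyl group is attached to N8, and the carbonyl oxygen O3 is attached to C7. The bond changes are the same in both members: Si6-O3 forms and Si6-N8 breaks. In the same step, N8-C7 rises to a double bond and C7-O3 drops to a single bond. The difluoromethyl group therefore stands on no atom that forms or breaks a bond as drawn. Its ring carbon is next to C7 and two bonds from both N8 and O3. The products are four-membered cyclic silyl imidates, and the difluoromethyl member's product keeps its group on the ring carbon bonded to C7.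

The zero of both barriers is the reactant at its lowest located minimum; electronic energy and the gas phase apply to every barrier here; one set of geometries, from B3LYP-D3(BJ)/def2-SVP, serves both levels; a gap is called only where it is larger than 1.0 kcal/mol. The hydrogen member comes to a barrier of 36.4 kcal/mol at M06-2X/def2-TZVP, the difluoromethyl member to one of 37.7 kcal/mol; the hydrogen member's is the lower by 1.3 kcal/mol. At ωB97M-V/def2-TZVP one finds a barrier of 34.9 kcal/mol for the hydrogen member and of 36.1 kcal/mol for the difluoromethyl member: the two lie 1.2 kcal/mol apart, and the hydrogen member has the lower barrier. The barriers move by -1.5 kcal/mol for the hydrogen member and by -1.6 kcal/mol for the difluoromethyl member between M06-2X/def2-TZVP and ωB97M-V/def2-TZVP: the gap (the difluoromethyl member's barrier less the hydrogen member's) goes from +1.3 kcal/mol to +1.2 kcal/mol and so moves by 0.1 kcal/mol. Over 244 counted pairs, made of 171 reactions of this class, the same change of level moves a barrier by 1.3 kcal/mol in the median and a pair's gap by 0.3 kcal/mol, sizes without sign; eight of ten gaps move by 0.7 kcal/mol or less; the order that is called at M06-2X/def2-TZVP, in 154 pairs, stands at ωB97M-V/def2-TZVP in 135, is turned round in none and is too close to call in 19; this pair is among those counted. As for a further pair of this class, the gap at ωB97M-V/def2-TZVP is estimated as the gap at M06-2X/def2-TZVP, plus or minus 0.7 kcal/mol in eight cases of ten; a barrier by itself moves by 1.3 kcal/mol in the median, at least twice as far as a gap (0.3 kcal/mol); the 0.7 kcal/mol comes from the spread of the gaps' moves and says nothing of the error of either level. For this pair the gap's move is 0.1 kcal/mol: within the 0.7 kcal/mol that covers eight cases of ten; the hydrogen member has the lower barrier at M06-2X/def2-TZVP and at ωB97M-V/def2-TZVP alike: the order holds.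

How often such an estimate holds was counted on some computed cases of the class; for further cases it may hold less often.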